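Start with the drawing, class: `COc1ccc([CH:5]=[N+:3]=[N-:6])cc1.FC(F)[C:4]#[CH:8]>>COc1ccc([C@H:5]2[N:3]=[N:6][CH:8]=[C:4]2C(F)F)cc1`. What sits on the reacting atoms? C5 carries one hydrogen and the para-methoxyphenyl ring, and it is joined to N3, which leads on to the terminal N6. On the alkyne, C4 bears the difluoromethyl group, while C8 carries only a hydrogen. Two bonds must form: C5-C4 and N6-C8. C5-N3 drops to a single bond, and C4-C8 drops to a double bond. The product ring has five atoms: C5, N3, N6, C8 and C4. The step drawn here, read from left to right, is a 1,3-dipolar cycloaddition of a diazo compound to an alkyne.

What would you expect from the structures alone? The forecaster reasoned that the para-methoxyphenyl ring pushed electron density into the diazo unit. It judged the alkyne electron-poor through its difluoromethyl group. The forecaster concluded that the two partners were well matched. That match should ease the climb. A terminal alkyne and some distortion of the dipole should work against it. For the overall step, a strong release of energy was expected, with two pi bonds traded for two single bonds. The diazo group was also expected to shed its high-energy zwitterionic character.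

Now for the numbers: unless the sentence names something else, read every energy as electronic energy at ωB97M-V/def2-TZVP on geometries from B3LYP-D3(BJ)/def2-SVP in the gas phase and every barrier as measured from the separated molecules.

So how high is the saddle point? The calculation gives a barrier that comes to 10.2 kcal/mol in electronic energy above the separated molecules at ωB97M-V/def2-TZVP//B3LYP-D3(BJ)/def2-SVP in the gas phase. The blind forecast of 13.0 kcal/mol for the barrier in electronic energy above the separated molecules at ωB97M-V/def2-TZVP//B3LYP-D3(BJ)/def2-SVP in the gas phase came out 2.8 kcal/mol too high.

What do other levels make of the same structures? One set of structures, the saddle point and the minima on both sides as optimised at B3LYP-D3(BJ)/def2-SVP, gives a barrier in electronic energy above the separated molecules in the gas phase of 6.2 kcal/mol at B3LYP-D3(BJ)/def2-SVP, 12.3 kcal/mol at B3LYP/6-31G(d), 11.8 kcal/mol at M06-2X/def2-TZVP, 8.4 kcal/mol at PBE0-D3(BJ)/def2-TZVP and 10.2 kcal/mol at ωB97M-V/def2-TZVP. Take the level of the geometries as your reference. From B3LYP-D3(BJ)/def2-SVP to B3LYP/6-31G(d)//B3LYP-D3(BJ)/def2-SVP the barrier, counted from the separated molecules, rises by 6.1 kcal/mol; both barriers are in electronic energy in the gas phase. Next, from B3LYP-D3(BJ)/def2-SVP to M06-2X/def2-TZVP//B3LYP-D3(BJ)/def2-SVP the barrier, counted from the separated molecules, rises by 5.6 kcal/mol; both barriers are in electronic energy in the gas phase. For the third comparison, from B3LYP-D3(BJ)/def2-SVP to PBE0-D3(BJ)/def2-TZVP//B3LYP-D3(BJ)/def2-SVP the barrier, counted from the separated molecules, rises by 2.2 kcal/mol; both barriers are in electronic energy in the gas phase.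

And the surroundings of the molecules? The barrier, counted from the separated molecules, rises by 2.1 kcal/mol on the way from the gas phase into a conductor-like polarizable continuum model of acetonitrile, at B3LYP-D3(BJ)/def2-SVP, in electronic energy. With the second model, the barrier, counted from the separated molecules, rises by 1.7 kcal/mol on the way from the gas phase into the SMD (solvation model based on density) continuum model of acetonitrile, at B3LYP-D3(BJ)/def2-SVP, in electronic energy. Now the other medium: the barrier, counted from the separated molecules, rises by 1.2 kcal/mol on the way from the gas phase into a conductor-like polarizable continuum model of toluene, at B3LYP-D3(BJ)/def2-SVP, in electronic energy. Its second model completes the set: the barrier, counted from the separated molecules, moves by 1.0 kcal/mol on the way from the gas phase into the SMD (solvation model based on density) continuum model of toluene, at B3LYP-D3(BJ)/def2-SVP, in electronic energy: the two values count as about the same.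

Where does the step lead? The step shows a -46.8 kcal/mol reaction energy in electronic energy between the minima at the two ends of the path at B3LYP-D3(BJ)/def2-SVP in the gas phase. The path gives a -51.5 kcal/mol reaction energy in electronic energy between the minima at the two ends of the path at ωB97M-V/def2-TZVP//B3LYP-D3(BJ)/def2-SVP in the gas phase. The molecules show a -57.9 kcal/mol reaction energy in electronic energy between the separate, relaxed molecules of the two sides at ωB97M-V/def2-TZVP//B3LYP-D3(BJ)/def2-SVP in the gas phase. The blind forecast of -48.0 kcal/mol for the reaction energy in electronic energy between the separate, relaxed molecules of the two sides at ωB97M-V/def2-TZVP//B3LYP-D3(BJ)/def2-SVP in the gas phase came out 9.9 kcal/mol too high.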